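The reaction `O1O[C:7]1([OH:1])[CH:4]=[CH2:5]>>O1O[C:7]1=[CH:4][CH2:5][OH:1]` starts from a carbon, C7, that carries a hydroxyl group through O1 and a vinyl group through C4, and that belongs to a three-membered ring closed by two oxygen atoms. A class here gathers steps in which the same bonds change; in this step a carbon-oxygen bond forms, a carbon-oxygen bond breaks, a carbon-carbon single bond becomes a double bond and a carbon-carbon double bond becomes a single bond; its fellow members are steps that start from one molecule, from two public data sets, recomputed here. The sorting looks at the changing bonds and at which of them share an atom, at nothing beyond in the molecule; the members hold up to 10 non-hydrogen atoms. C7 bears no hydrogen: its four single bonds run to O1, to C4 and to the two ring oxygen atoms. C4 carries one hydrogen and is joined by a double bond to C5, the methylene end of the vinyl group. C5 stands two bonds from C7, across C4. The hydroxyl group passes from C7 to C5 in this step: the C7-O1 bond breaks and the C5-O1 bond forms. The C5-C4 bond drops to a single bond, and the C7-C4 bond rises to a double bond. At the saddle point the reacting atoms O1, C7, C4 and C5 form a ring of four atoms. The product `[OH:1][CH2:5][CH:4]=[C:7]1OO1` has a new double bond between C4 and the ring carbon C7, and C5 now bears the hydroxyl group as a hydroxymethyl carbon on C4. Geometries from B3LYP-D3(BJ)/def2-SVP; on them electronic energies in the gas phase, barriers from the minimum at the reactant end of the path. 85.9 kcal/mol at B3LYP-D3(BJ)/def2-SVP, 86.1 kcal/mol at ωB97M-V/def2-TZVP: this step's barrier moves by +0.2 kcal/mol between the two. For that change the class's median is +0.7 kcal/mol over 302 steps computed alike; eight of ten lie between -1.5 kcal/mol and +4.4 kcal/mol; this step lies inside that span. The class's median move, +0.7 kcal/mol, is smaller than the allowance, so it is the allowance that counts; the barrier at ωB97M-V/def2-TZVP of a next step computed alike is estimated by its barrier at B3LYP-D3(BJ)/def2-SVP with the class's median added, give or take 3.7 kcal/mol: eight of ten or more of the counted steps lay inside. Taken as it is, this step's barrier at B3LYP-D3(BJ)/def2-SVP misses the one at ωB97M-V/def2-TZVP by 0.2 kcal/mol; with the median added it reads 86.6 kcal/mol and misses by 0.5 kcal/mol: within the allowance; on this step the median added makes the miss larger, not smaller. This step is one of the 302 steps counted.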